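Every bond stays in place on both sides of this step, which is the first answer to your question of how this amide moves: start and end are one drawing, `Cc1n[c:1]([NH:2][C:3](=[O:4])/[CH:6]=[CH:5]/c2ccccc2)c(C)c(C)c1O`. The step is a rotation around the bond from carbon to nitrogen in an N-aryl amide. The bond that serves as the axis is C3-N2, joining the carbonyl carbon to the nitrogen. On the carbonyl side, C3 holds O4 by a double bond and reaches through C6 to C5, an alkene whose far end bears a phenyl ring. On the nitrogen side, N2 holds H2 and C1, and C1 belongs to a pyridine ring. Beside C1 lie the ring nitrogen and a carbon bearing a methyl group; the ring carries two further methyl groups and, directly across from C1, a hydroxyl group. The neural network potential OrbMol v2 yielded geometries and energies. The drawing leaves several things open. Where do the groups on N2 sit relative to O4, at each end and on the way over? Does the axis bond itself change during the turn? Does N2 keep its shape at the top? Do the carbonyl bond and the alkene arm take part? And what does the whole passage cost?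

Take the ends first. In the form it leaves C1 stands on the side of O4, and in the form it reaches H2 does. The torsion angle O4-C3-N2-C1 goes from about 10° in the form it leaves to -68° at the saddle and to about -175° in the form it reaches. At the transition state the torsion angle O4-C3-N2-H2 comes to 46°; it is about 160° in the form it leaves and about -15° in the form it reaches. At the saddle point both groups on N2 lean toward O4, one on each face of the carbonyl plane. C3-N2 measures 1.45 Å at the saddle, against 1.38 Å in the form it leaves and 1.38 Å in the form it reaches. The sum of the three bond angles at N2 is 352° in the form it leaves, about 325° in the transition state and 357° in the form it reaches. C3-O4 goes from 1.22 Å in the form it leaves to 1.21 Å in the transition state and to 1.22 Å in the form it reaches. C3-C6 goes from 1.49 Å through 1.48 Å at the transition state to 1.49 Å. The tilt about C3-C6, counted from flat, moves from about 5° through about 5° in the transition structure to about 10°. The potential approximates ωB97M-V with def2-TZVPD. Now for the cost you will want to remember. Counting starts at the starting form, with gas-phase electronic energy. The passage from the starting form takes a climb of 15.6 kcal/mol to the saddle point. The path started from one initial conformer. The second minimum sits 1.8 kcal/mol above the first. The form at the far end then faces a barrier of 13.8 kcal/mol for the way back. Only one of the two paths over the top was followed.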